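For the step `[CH:5](=[N:9]\c1ccc(cc1)F)/c1c2c(ccc1OC)CO[C@@H](O)C2.[N:8]1(CCC[C@H]1[C:7]([OH:11])=O)/[CH:1]=[CH:3]\C>>[N+:8]1(/CCC[C@H]1[C:7](=O)[O-:11])=[CH:1]/[C@@H:3]([C@H:5]([NH:9]c1ccc(cc1)F)c1c2c(ccc1OC)CO[C@H](C2)O)C`, what is the barrier, and how long are C5-C3 and N9-H11 at the saddle point?

The forecaster thought that the nucleophilic enamine carbon C3 would add to the electrophilic imine carbon C5 as the carboxylic acid gave its proton H11 to N9. The forecaster pictured a concerted step with a cyclic arrangement of the two partners. The forecaster reasoned that separated charge would be costly in the gas phase, so the proton should move along with the forming carbon-carbon bond. The forecaster argued that the fluorophenyl group would lower the basicity of N9 slightly, but that N9 would become far more basic as C5 pyramidalised. The proton should therefore sit nearer N9 than a purely early transfer would place it. The forecaster expected the forming C5-C3 bond to be fairly advanced, since acid activation should let the two carbons approach closely before the charge was relieved.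

The barrier called for a separate balance. The forecaster assumed that the entropy of association would be mostly paid, and that the tight cyclic arrangement would lose some floppy motion. The ortho methoxy group and the ortho ring substituent should hinder approach to C5 and should twist the imine out of conjugation. The cis enamine geometry should add further hindrance, but it should also raise the energy of the starting material a little. The forecaster judged acid activation efficient and zwitterionic character poorly supported in the gas phase. The forecaster concluded that these effects would balance at a single value for the barrier.

In kind, the step is an addition of a proline enamine to an imine. A neural network potential named OrbMol v2 supplied both energies and geometries. Gas-phase free energy (low modes treated after Grimme, at 298 K and 1 atm) is meant, measured from the partners' complex.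

The step comes out with a barrier of 15.8 kcal/mol, and the blind forecast of 15.0 kcal/mol for the barrier came out 0.8 kcal/mol too low. Beside the barrier stands a 4.1 kcal/mol reaction energy between the path's two minima. Only one starting conformer and arrangement of the partners was followed.

Now the bonds. Bond orders are Wiberg values, taken from GFN2-xTB. The enamine part shows a bond order of 1.45 for C1-C3 in the transition state and a bond order of 1.37 for N8-C1. The imine and acid parts show a bond order of 1.36 for C5-N9 and a bond order of 1.46 for O11-C7. The three bonds drawn as forming or breaking carry a bond order of 0.27 for C5-C3, a bond order of 0.84 for N9-H11 and a bond order of 0.05 for H11-O11.

The proton's bond to the acid appears with H11-O11 measuring 0.98 Å in the path's first minimum, next to an H11-O11 distance of 1.80 Å at the transition state. The forming carbon-carbon bond comes out with C5-C3 at 2.28 Å in the transition state, and the forecast of 2.05 Å for C5-C3 turned out 0.23 Å too short. Beside this stands a C5-C3 distance of 1.58 Å at the end of the path. The new bond to the proton stands at an N9-H11 distance of 1.01 Å in the path's last minimum. That bond also shows N9-H11 measuring 1.03 Å at the saddle, and the guess of 1.25 Å for N9-H11 was 0.22 Å too long. The potential stands in for ωB97M-V/def2-TZVPD. To match DFT on like steps, the energy of the saddle point was lowered by three tenths of a kcal/mol. A hydrogen bond that is not drawn joins a hydroxyl hydrogen of the substrate to a carbonyl oxygen of the propanal proline enamine at the transition state and at the end.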